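Which way round does nitrous oxide add to this alkene, and what barrier does each orientation have?

Start from the drawings. The alkene is `C/[CH:1]=[CH:5]/C1OCCO1`: C1 carries a methyl group, and C5 carries a cyclic acetal group, a five-membered ring with two oxygens whose carbon stands next to C5. The other partner is `[N-:3]=[N+:6]=[O:2]`, a linear chain with O2 at one end, N3 at the other and N6 in the middle, drawn with a formal positive charge on N6 and a formal negative charge on N3.

Both ends of that chain must bond to the alkene carbons, and there are two ways to do it. Path 1 is `[N-:3]=[N+:6]=[O:2].C/[CH:1]=[CH:5]/C1OCCO1>>C[C@H:1]1[O:2][N:6]=[N:3][C@@H:5]1C1OCCO1`: O2-C1 forms and N3-C5 forms, giving `C[C@H]1ON=N[C@@H]1C1OCCO1`. Path 2 is `[N-:3]=[N+:6]=[O:2].C/[CH:1]=[CH:5]/C1OCCO1>>C[C@@H:1]1[N:3]=[N:6][O:2][C@H:5]1C1OCCO1`: O2-C5 forms and N3-C1 forms, giving `C[C@@H:1]1[N:3]=[N:6][O:2][C@H:5]1C1OCCO1`. In either product C1-C5 drops to a single bond, and so does O2-N6. The new ring holds five atoms: O2, N6, N3, C1 and C5. The two paths differ in which end of the chain sits on which carbon.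

What could be said from these structures alone? The forecaster reasoned that the methyl group would act as a mild donor and make C1 the more electron-rich carbon, a ranking that is probably mistaken, since a methyl group normally enriches the far carbon, here C5. It reasoned that the acetal oxygens would pull sigma density out of C5. The forecaster thought, probably mistakenly, that N3 would carry the nucleophilic character of the dipole and that the oxygen end would be the less nucleophilic partner; in nitrous oxide the oxygen is usually taken as the nucleophilic end. The forecaster expected that the matched pairing would put N3 on C5 and O2 on C1, the pairing of path 1. The forecaster judged that nitrous oxide would be a poorly polarized dipole and that the alkene substituents would be mild. The forecaster expected that the two barriers would be close, with path 1 the lower one.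

The level is ωB97M-V/def2-TZVP//B3LYP-D3(BJ)/def2-SVP in the gas phase, the energies are given in electronic energy and a barrier is counted from the separated molecules, unless something else is named. The blind forecast that path 1 would have the lower barrier holds: the barrier in electronic energy above the separated molecules at ωB97M-V/def2-TZVP//B3LYP-D3(BJ)/def2-SVP in the gas phase on path 2, 28.6 kcal/mol, is higher than that on path 1, 27.4 kcal/mol. As for the size of the separation, the blind forecast of 1.5 kcal/mol for the gap by which path 1 would lie below the other, both barriers taken in electronic energy above the separated molecules at ωB97M-V/def2-TZVP//B3LYP-D3(BJ)/def2-SVP in the gas phase, came out 0.3 kcal/mol too large, which counts as a hit. In the calculation, path 1 is favoured over path 2, of the paths computed, and the barrier in electronic energy above the separated molecules at ωB97M-V/def2-TZVP//B3LYP-D3(BJ)/def2-SVP in the gas phase of path 2 lies 1.2 kcal/mol above that of path 1.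

What do the two transition states look like? By bond order is meant the Wiberg bond order in the IAO basis, by charge the IAO charge, at B3LYP-D3(BJ)/def2-SVP. At each saddle point the reacting atoms form a ring of five atoms. Path 1 reaches its saddle point with O2-C1 at 2.11 Å and N3-C5 at 2.03 Å at the transition state of path 1. Path 2 reaches its own with O2-C5 at 2.08 Å and N3-C1 at 2.01 Å at the transition state of path 2. The transition state is early in both paths.

Now the charges. The two paths are about the same in the charge on O2 and the charge on N3, all at the transition state. The alkene carbons are the atoms to set side by side next. Path 1 has a charge of -0.04 e on C1 at the transition state of path 1 and a charge of -0.14 e on C5. Path 2 has a charge of -0.10 e on C1 at the transition state of path 2 and a charge of -0.08 e on C5.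

What about the two products? Here the reaction energy in electronic energy between the separate, relaxed molecules of the two sides at ωB97M-V/def2-TZVP//B3LYP-D3(BJ)/def2-SVP in the gas phase on path 1, -15.0 kcal/mol, and that on path 2, -15.2 kcal/mol, are about the same.

A final question is how the barriers look at the level of the geometries: the barrier in electronic energy above the separated molecules at B3LYP-D3(BJ)/def2-SVP in the gas phase on path 1, 22.2 kcal/mol, is lower than that on path 2, 23.4 kcal/mol.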